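`c1cc([C@@H:3]([O:1][CH:2]=[CH2:7])[CH:5]=[CH2:8])ccn1`

The ring of six atoms in which the bonds change runs O1, C2, C7, C8, C5, C3 and closes back on O1; at the transition state it has the shape of a chair. All six atoms belong to one molecule, the reactant `C=CO[C@@H](C=C)c1ccncc1`, labelled `c1cc([C@@H:3]([O:1][CH:2]=[CH2:7])[CH:5]=[CH2:8])ccn1`. It is an ether, with O1 linking C3 on one side and C2 on the other. C2 carries one hydrogen and is double-bonded to C7, a methylene end. C3 is the stereogenic carbon of the reactant and carries one hydrogen, a pyridine ring and C5. C5 carries one hydrogen and is double-bonded to C8, a second methylene end. The pyridine ring is attached to C3 through the ring carbon opposite its nitrogen, and it stands outside the six reacting atoms. Apart from this ring and the hydrogens, the six atoms carry no substituent.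

The whole change is drawn as one step, `c1cc([C@@H:3]([O:1][CH:2]=[CH2:7])[CH:5]=[CH2:8])ccn1>>c1cc(/[CH:3]=[CH:5]/[CH2:8][CH2:7][CH:2]=[O:1])ccn1`. The two methylene ends join as C7-C8 forms, and on the opposite side of the ring O1-C3 breaks. C2-O1 rises to a double bond, and C3-C5 rises to a double bond. C7-C2 drops to a single bond, and C5-C8 drops to a single bond.

The product is `O=CCC/C=C/c1ccncc1`, labelled `c1cc(/[CH:3]=[CH:5]/[CH2:8][CH2:7][CH:2]=[O:1])ccn1`, and its five carbons from the ring of six now form an open chain. O1 is the aldehyde oxygen on C2, which keeps its hydrogen. C7 and C8 are two methylene groups in a row. C5 and C3 are the two carbons of an alkene, drawn trans. The pyridine ring stays on C3, which is now an alkene carbon and no longer stereogenic.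

As drawn, this reaction is a Claisen-type [3,3]-sigmatropic rearrangement of an allyl vinyl or allyl aryl ether, sulfide or amine; a card of that class is counted over 43 such reactions that we have computed ourselves, each with a path that joins its two ends; all of them are computed here along the path that passes through a chair-shaped saddle point and forms the new stereogenic double bond in the (E) form, and start from a 4-substituted allyl vinyl ether. The level is ωB97M-V/def2-TZVP//B3LYP-D3(BJ)/def2-SVP in the gas phase, the energies are electronic, and a barrier counts from the minimum at the reactant end of the path. The card's median barrier is 29.3 kcal/mol, and eight of ten of its barriers lie between 27.7 kcal/mol and 30.9 kcal/mol. How far such an estimate carries, the members show: left out in turn and given the median of the others, they are missed by 1.2 kcal/mol on the mean; for 86% of them the estimate lies within two kcal/mol. Made without this reaction, the estimate is 29.3 kcal/mol. Computed for this reaction itself, the barrier is 29.3 kcal/mol. Among the card's barriers this one lies inside the span that holds eight of ten. The estimate came out exactly right, to the tenth; the card's mean error is 1.2 kcal/mol. At the saddle point, C7-C8 measures 2.38 Å to 2.52 Å in eight of ten of the card's reactions, 2.48 Å by the card's estimate and 2.48 Å in the calculation; O1-C3 measures 1.92 Å to 1.97 Å in eight of ten of the card's reactions, 1.95 Å by the card's estimate and 1.94 Å in the calculation. As judged by how far its bonds have changed, the saddle point is central.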